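Start with the drawn reactant, `c1ccc(O/[CH:1]=[CH:9]/[O:6][CH2:4][CH:3]=[CH2:8])cc1`. C1 carries a phenoxy group and is double-bonded to C9. C9 carries O6, and O6 is tied through the methylene carbon C4 to a vinyl group, C3 and C8, with C8 as the open methylene end. So the molecule is an allyl ether of an enol, with a second oxygen substituent on the other carbon of the enol double bond.

The product is `c1ccc(O[C@@H:1]([CH2:8][CH:3]=[CH2:4])[CH:9]=[O:6])cc1`. Reading one drawing against the other, one bond forms, C1-C8, and one bond breaks, O6-C4. The rest is a reshuffle of double bonds. C9-O6 rises to a double bond and gives the aldehyde. C4-C3 rises to a double bond and gives the new terminal alkene. C1-C9 drops to a single bond, and C3-C8 drops to a single bond. C1 ends up as a stereocentre bearing the phenoxy group, the allyl chain and the aldehyde carbon.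

At the saddle point the reacting atoms form a ring of six atoms, and the optimised structure has it as a boat.

What a synthetic chemist wants next is the height of the barrier, and a barrier always belongs to some level. How does the figure differ when other levels are put on the same optimised structures? Which levels leave it alone, and which shift it? For what comes below, the level is B3LYP-D3(BJ)/def2-SVP in the gas phase and the energies are given in electronic energy, unless something else is named; a barrier is counted from the reactant at its lowest located minimum.

The shifts come before the barriers. Keeping the same functional name and changing the basis set, set against B3LYP-D3(BJ)/def2-SVP, B3LYP-D3(BJ)/6-31G(d)//B3LYP-D3(BJ)/def2-SVP moves the barrier, counted from the reactant at its lowest located minimum, by 0.8 kcal/mol, which counts as about the same, both in electronic energy in the gas phase. Next, set against B3LYP-D3(BJ)/def2-SVP, PBE0-D3(BJ)/def2-TZVP//B3LYP-D3(BJ)/def2-SVP raises the barrier, counted from the reactant at its lowest located minimum, by 2.3 kcal/mol, both in electronic energy in the gas phase. Going on, set against B3LYP-D3(BJ)/def2-SVP, M06-2X/def2-TZVP//B3LYP-D3(BJ)/def2-SVP raises the barrier, counted from the reactant at its lowest located minimum, by 8.5 kcal/mol, both in electronic energy in the gas phase. Two levels remain that share a functional name. For one of them, set against B3LYP-D3(BJ)/def2-SVP, ωB97X-D/6-311+G(d,p)//B3LYP-D3(BJ)/def2-SVP raises the barrier, counted from the reactant at its lowest located minimum, by 5.9 kcal/mol, both in electronic energy in the gas phase. For the other, set against B3LYP-D3(BJ)/def2-SVP, ωB97X-D/def2-TZVP//B3LYP-D3(BJ)/def2-SVP raises the barrier, counted from the reactant at its lowest located minimum, by 6.7 kcal/mol, both in electronic energy in the gas phase.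

Now the barriers themselves. In the calculation the geometry's own level has a 28.3 kcal/mol barrier in electronic energy above the reactant at its lowest located minimum at B3LYP-D3(BJ)/def2-SVP in the gas phase. The other basis set brings a 27.5 kcal/mol barrier in electronic energy above the reactant at its lowest located minimum at B3LYP-D3(BJ)/6-31G(d)//B3LYP-D3(BJ)/def2-SVP in the gas phase. Then comes a 30.5 kcal/mol barrier in electronic energy above the reactant at its lowest located minimum at PBE0-D3(BJ)/def2-TZVP//B3LYP-D3(BJ)/def2-SVP in the gas phase. The next single points yield a 36.8 kcal/mol barrier in electronic energy above the reactant at its lowest located minimum at M06-2X/def2-TZVP//B3LYP-D3(BJ)/def2-SVP in the gas phase. The remaining pair opens with a 34.2 kcal/mol barrier in electronic energy above the reactant at its lowest located minimum at ωB97X-D/6-311+G(d,p)//B3LYP-D3(BJ)/def2-SVP in the gas phase. It closes with a 34.9 kcal/mol barrier in electronic energy above the reactant at its lowest located minimum at ωB97X-D/def2-TZVP//B3LYP-D3(BJ)/def2-SVP in the gas phase.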